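Both ends of this step hold the same atoms joined by the same bonds, with the same ring, the same methyl-bearing stereocentre and the same aryl group on the ring amide nitrogen. `C[C@@H]1N(c2cc(-c3cc(Cl)c4c(N)ncnn34)ccc2C#N)C(=O)[C:4](C)(C)[N:1]([C:3]([CH3:5])=[O:6])[CH2:2]1` Only one link concerns us, C3-N1, and we leave the nitrile, the chlorine and the fused heteroaromatic with its amino group at the edge of the board. The motion is a rotation about the carbon-nitrogen bond in a tertiary amide. C3 belongs to the acetyl group and carries the methyl C5 and the carbonyl oxygen O6. N1 sits in the piperazinone ring with a ring neighbour on each side. C2 is a methylene that leads on to the methyl-bearing ring carbon, while C4 is a quaternary carbon with a pair of methyl groups, and it stands next to the ring carbonyl. The source of structures and energies is OrbMol v2, a neural network potential.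

The drawing leaves a good deal open. Which neighbour faces O6 at each end of the step? Which way does the acetyl group pass, and how far has it gone at the top? Does N1 keep its bonds in one plane, or does it fold? What happens to C3-N1 and to the other bonds on C3? What does the passage cost?

We sketch the acetyl group as seen along the axis and start with the ends. In the form it leaves C4 stands on the side of O6, and in the form it reaches C2 does. The torsion O6-C3-N1-C2 goes from about 160° through 67° at the transition state to about -10°. At the transition state the torsion angle O6-C3-N1-C4 comes to -62°; it is about 5° in the form it leaves and about -175° in the form it reaches. At the saddle point both groups on N1 lean toward O6, one on each face of the carbonyl plane.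

Now we move from torsions to the bonds themselves. In the form it leaves C3-N1 is 1.37 Å, at the saddle point 1.45 Å, in the form it reaches 1.38 Å. The total of the bond angles around N1 goes from 357° in the form it leaves to about 340° in the transition structure and to 359° in the form it reaches. At the saddle point C3-C5 comes to 1.50 Å; it is 1.52 Å in the form it leaves and 1.51 Å in the form it reaches, and C3-O6 comes to 1.20 Å at the transition state, against 1.22 Å in the form it leaves and 1.22 Å in the form it reaches. The potential aims to copy ωB97M-V with def2-TZVPD.

That leaves the energy profile, taken along this same path. Values are gas-phase electronic energy, measured from the starting minimum. The path passes through a saddle point 12.2 kcal/mol above the start. The barrier comes from one starting conformer. The step ends 1.9 kcal/mol above its start, and from the far side we read 10.3 kcal/mol for the reverse step. Just one of the two paths over the top was calculated.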